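Start with what the forecaster could see, and what it could not. It had the drawn structures, the bonds that change, the level and the medium; it had no number from the calculation. You get the same view. Look at the reaction: `C[C:1]1=[C:4](O)[NH:7][N:5]([CH3:6])C1>>C[C:1]1([CH3:6])C[N-:5][NH+:7]=[C:4]1O`.

What can you read off it? The reactant is a five-membered ring. C1 bears a methyl group and is doubly bonded to C4, which carries the hydroxyl group. N7 bears a hydrogen, N5 bears the methyl carbon C6, and a ring methylene joins N5 back to C1. In the product, C1 carries two methyl groups, N5 has a formal negative charge and N7 a formal positive one. The C6-C1 bond forms and the C6-N5 bond breaks. The C4-C1 bond drops to a single bond, and N7-C4 rises to a double bond.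

What would you make of that with no computer at hand? The forecaster reasoned that a migrating methyl would bring no lone pair or pi system to support a bridging arrangement. It judged that both partial bonds to C6 would be long and weak. The forecaster concluded that such a shift should be costly from the outset. It reasoned that N5 would keep the electron pair and end up anionic. The forecaster argued that the separated charges would leave the product much less stable than the neutral reactant. The step should therefore be strongly uphill. The transition state should accordingly look like the product and come late on the path. All of this should add to the barrier. The forming bond to C1 was expected to stay long, and the breaking bond to N5 should be stretched already.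

Now the calculation. The level is ωB97M-V/def2-TZVP//B3LYP-D3(BJ)/def2-SVP in the gas phase and the energies are given in electronic energy, unless something else is named; a barrier is counted from the minimum at the reactant end of the path. How high is the climb? The barrier in electronic energy above the minimum at the reactant end of the path in the gas phase, always with the saddle point and the minima on both sides as optimised at B3LYP-D3(BJ)/def2-SVP, comes to 60.9 kcal/mol at B3LYP-D3(BJ)/def2-SVP, 69.0 kcal/mol at M06-2X/def2-TZVP and 67.6 kcal/mol at ωB97M-V/def2-TZVP. Against the last of those, the blind forecast of 52.0 kcal/mol for the barrier in electronic energy above the minimum at the reactant end of the path at ωB97M-V/def2-TZVP//B3LYP-D3(BJ)/def2-SVP in the gas phase was 15.6 kcal/mol too low. Where does the path end? The step comes with a 12.9 kcal/mol reaction energy in electronic energy between the minima at the two ends of the path at ωB97M-V/def2-TZVP//B3LYP-D3(BJ)/def2-SVP in the gas phase. What lies between the two ends? The path runs in one stage.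

Take the breaking bond: the path starts from a C6-N5 distance of 1.46 Å at the reactant end of the path and reaches a C6-N5 distance of 2.40 Å at the transition state. The forecast of 2.02 Å for C6-N5 was 0.38 Å too short. The forming bond ends the path with a C6-C1 distance of 1.55 Å at the product end of the path, and the transition state has a C6-C1 distance of 2.35 Å at the transition state. The forecast of 2.10 Å for C6-C1 was 0.25 Å too short.

Next come bond orders and charges: charges are IAO charges and bond orders are Wiberg bond orders in the IAO basis, at B3LYP-D3(BJ)/def2-SVP. The two bonds at the migrating carbon appear as C6-C1 with a bond order of 0.37 at the transition state and C6-N5 with a bond order of 0.41. Inside the ring you find C4-C1 with a bond order of 1.40 and N7-C4 with a bond order of 1.21. The atom that gives up the methyl runs from N5 with a charge of -0.16 e at the reactant end of the path to N5 with a charge of -0.28 e at the transition state. The methyl carbon runs from C6 with a charge of -0.28 e at the reactant end of the path to C6 with a charge of -0.48 e at the transition state. The receiving carbon runs from C1 with a charge of -0.12 e at the reactant end of the path to C1 with a charge of -0.02 e at the transition state.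

How far has each bond come? C6-C1 has covered 38% of the way to its product bond order, and C6-N5 has covered 61% of the way to its product bond order. At the transition state, C6-N5 is further along than C6-C1. On average the two forming and breaking bonds stand at 50% of their change in bond order at the transition state. And the place of the transition state on the path? The blind forecast that the transition state would be late does not hold: the transition state is central.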